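`C=[CH:1][N:5](N)[C:6](C)=[O:9]`

Three groups sit on the nitrogen N5 in the reactant of `C=[CH:1][N:5](N)[C:6](C)=[O:9]>>C=[CH:1][O:9]/[C:6](C)=[N:5]/N`: a vinyl group bound through its inner carbon C1, an amino group, and an acetyl group bound through its carbonyl carbon C6. The steps classed with this one are steps that start from one molecule, taken from two public data sets and computed anew; they share one pattern of bonds with it: a carbon-oxygen bond forms, a carbon-nitrogen bond breaks, a carbon-nitrogen single bond becomes a double bond and a carbon-oxygen double bond becomes a single bond. Of a structure only the changing bonds, and which of them have an atom in common, decide on membership; 10 non-hydrogen atoms is the largest member's size. C1 carries one hydrogen and a double bond to the terminal methylene group of the vinyl unit. C6 carries the methyl group and is double-bonded to O9, the carbonyl oxygen, which has no other neighbour. N5 has no hydrogen and is singly bonded to C6, as it is to C1 and to the amino nitrogen. C1 and O9 are the two ends of the chain C1, N5, C6, O9, and every bond change of the step lies along that chain or between its ends. C1-O9 forms between those ends, and N5-C1 breaks. N5-C6 rises to a double bond and C6-O9 drops to a single bond. At the saddle point, C1, N5, C6 and O9 form a ring of four atoms. In the product O9 bears the vinyl group and links it to C6, while N5, double-bonded to C6, bears the amino group. The geometries come from B3LYP-D3(BJ)/def2-SVP; the barriers, electronic energies in the gas phase, count from the minimum at the reactant end of the path. The barrier of this step: 60.9 kcal/mol at B3LYP/def2-SVP; 62.0 kcal/mol at B3LYP-D3(BJ)/def2-SVP; the move, +1.1 kcal/mol. The class's own record, 122 steps computed alike: a median move of +0.3 kcal/mol, eight of ten from -0.5 kcal/mol to +1.0 kcal/mol: this step lies over the upper end of that span. A small median move, +0.3 kcal/mol: the allowance is what to mind; for a next step of this class computed alike, add the class's median to its barrier at B3LYP/def2-SVP and allow 0.8 kcal/mol either way for the barrier at B3LYP-D3(BJ)/def2-SVP: it held in eight of ten or more of these steps. This step itself: 60.9 kcal/mol at B3LYP/def2-SVP against 62.0 kcal/mol at B3LYP-D3(BJ)/def2-SVP, 1.1 kcal/mol apart; with the median added 61.2 kcal/mol, 0.8 kcal/mol apart: within the allowance; that allowance is the span's longer side from the median: a step can lie beyond the end nearer the median and within the allowance. This step is one of the 122 steps counted.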